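In `C[c:2]1[cH:5][c:8](O)[nH][c:9]1C>>C[C:2]1=[CH:5][C:8]2(O)N[C:9]12C` one bond has to be made, C8-C9, and none has to be broken outright; the three bonds C8-C5, C2-C5 and C9-C2 change order within the ring. Steps of two public data sets, computed anew, with the same pattern of forming, breaking and order-changing bonds between the same elements make up its class.

The reactant is a neutral pyrrole, a five-membered ring of four carbons and one nitrogen, and the nitrogen bears a hydrogen. As drawn, the ring holds two carbon-carbon double bonds, C9-C2 and C8-C5, linked by the single bond C2-C5. C8 is bonded to the nitrogen and carries a hydroxyl group. C9, the other carbon bonded to the nitrogen, carries a methyl group. C2, the neighbour of C9, carries the second methyl group, and C5, which links C2 to C8, carries a hydrogen. The two atoms that become bonded, C8 and C9, thus stand across the ring from each other with the nitrogen between them, and neither bears a hydrogen. No atom enters or leaves, and no hydrogen changes its place: reactant and product are isomers, and the nitrogen's two bonds to carbon are drawn single on both sides.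

C8-C9 forms across the ring, C8-C5 drops to a single bond, C9-C2 drops to a single bond, and C2-C5 rises to a double bond. The product is bicyclic: a four-membered cyclobutene ring and a three-membered aziridine ring share the new bond as their common edge. C8 and C9 are saturated fusion carbons, C8 with its hydroxyl group and C9 with its methyl group.

The geometries come from B3LYP-D3(BJ)/def2-SVP; the barriers, electronic energies in the gas phase, count from the minimum at the reactant end of the path. This step's barrier is 93.0 kcal/mol at M06-2X/def2-TZVP and 91.9 kcal/mol at ωB97M-V/def2-TZVP: it moves by -1.1 kcal/mol. The class's own record, 60 steps computed alike: a median move of -1.2 kcal/mol, eight of ten from -1.9 kcal/mol to -0.7 kcal/mol: this step lies inside that span. The barrier at M06-2X/def2-TZVP with the class's median added came within 0.7 kcal/mol of the barrier at ωB97M-V/def2-TZVP in eight of ten or more of these steps: allow for as much on a next step of the class. For this step too the sum came within the allowance: 91.8 kcal/mol, 0.1 kcal/mol from its barrier at ωB97M-V/def2-TZVP; taken as it is, the barrier at M06-2X/def2-TZVP misses that at ωB97M-V/def2-TZVP by 1.1 kcal/mol; this step is one of the 60 steps counted.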